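`CC(=O)[N-:5][N+:2](C)=[CH2:1].C1CC1[CH:7]=[CH2:9]>>CC(=O)[N:5]1[N:2](C)[CH2:1][C@@H:7](C2CC2)[CH2:9]1`

`CC(=O)[N-:5][N+:2](C)=[CH2:1].CC(=O)O[CH:7]=[CH2:9]>>CC(=O)O[C@H:7]1[CH2:1][N:2](C)[N:5](C(C)=O)[CH2:9]1`

Taken from left to right as drawn, each of the two reactions is a 1,3-dipolar cycloaddition of an azomethine imine to an alkene.

The single change between the two reactions is the group on C7, which is a cyclopropyl group in the cyclopropyl member and an acetoxy group in the acetoxy member. On the left-hand side of either member stand two separate molecules. One is the azomethine imine, in which N2 carries a methyl group and a positive formal charge and is double-bonded to the methylene carbon C1, while N5 carries an acetyl group and a negative formal charge. The other is an alkene with the double bond C7-C9, where C9 is a methylene end and C7 bears the varied group. On the right-hand side of either member stands one molecule, built on a five-membered ring of two nitrogens and three carbons. Two bonds form, C1-C7 and N5-C9. C1-N2 drops to a single bond, and C7-C9 drops to a single bond. Both formal charges are gone. The changed group sits on an atom whose bonds change, on both sides: the cyclopropyl member has a ring carbon of its group bonded directly to C7, the acetoxy member the single-bonded oxygen of its group. In the ring on the right, C7 stands between C1 and C9.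

The same structures, those optimised at B3LYP-D3(BJ)/def2-SVP, are used at both levels; reaction energies are ranked with their signs, the more negative being the lower, and not ranked at 1.0 kcal/mol or less apart; either member's reaction energy is a difference between the separate, relaxed molecules of the two sides: right-hand side less left-hand side; only the level changes; the reaction energies stay electronic and in the gas phase.

Taken at B3LYP-D3(BJ)/def2-SVP, the reaction energy is -46.3 kcal/mol in the cyclopropyl member's case and -48.3 kcal/mol in the acetoxy member's: a difference of 2.0 kcal/mol, and the acetoxy member lies lower.

The cyclopropyl member's reaction energy at B3LYP-D3(BJ)/def2-TZVP amounts to -38.3 kcal/mol, the acetoxy member's to -40.3 kcal/mol, so that the acetoxy member lies 2.0 kcal/mol lower.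

Run the acetoxy member's reaction forwards and the cyclopropyl member's backwards, on paper: the energy of that exchange is the acetoxy member's reaction energy less the cyclopropyl member's.

As the level changes, the cyclopropyl member's reaction energy shifts by +8.0 kcal/mol, the acetoxy member's by +8.0 kcal/mol; the difference is -2.0 kcal/mol both times: unchanged to the tenth.

In this class, where 288 pairs of 303 reactions are counted, the median sizes are 8.8 kcal/mol for the shift of a reaction energy and 0.5 kcal/mol for the change of a difference; in eight pairs out of ten the change stays at 1.1 kcal/mol or less; 200 pairs can be ranked at B3LYP-D3(BJ)/def2-SVP, and at B3LYP-D3(BJ)/def2-TZVP the ranking is unchanged in 179, reversed in none and lost, as too close, in 21; this pair was itself counted for the class.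

In the case of one more pair from this class, the difference at B3LYP-D3(BJ)/def2-TZVP can be put equal to the one at B3LYP-D3(BJ)/def2-SVP, a rule that is off by 1.1 kcal/mol or less eight times out of ten; the ranking is kept in 179 of 200 ranked pairs; single reaction energies are shifted at least twice as much, 8.8 kcal/mol against 0.5 kcal/mol in the median; whether either level is right in itself, these counts do not say.

In this pair the difference is the same to the tenth at both settings, within the rule's 1.1 kcal/mol; the acetoxy member stays the lower member, at B3LYP-D3(BJ)/def2-SVP and at B3LYP-D3(BJ)/def2-TZVP.

How often such an estimate holds was counted on some computed cases of the class; for further cases it may hold less often.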